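The nitrone `CC/[CH:3]=[N+:1](/C)[O-:2]` carries an ethyl group on its carbon C3 and a methyl group on N1, the atom next to C3. N1 bears the formal positive charge, and O2, with the formal negative charge, has no substituent beyond its bond to N1. The alkyne `FC(F)C[C:8]#[CH:4]` has two different ends: C4 is a bare terminus with one hydrogen, and C8 carries the difluoroethyl group.

Both ends of the dipole need a partner among the two alkyne carbons, and there are two ways to lay the alkyne across. The substituted carbon at carbon path, drawn as `CC/[CH:3]=[N+:1](/C)[O-:2].FC(F)C[C:8]#[CH:4]>>CC[C@@H:3]1[N:1](C)[O:2][CH:4]=[C:8]1CC(F)F`, forms C3-C8 and O2-C4 and leads to `CC[C@H]1C(CC(F)F)=CON1C`. The substituted carbon at oxygen path, drawn as `CC/[CH:3]=[N+:1](/C)[O-:2].FC(F)C[C:8]#[CH:4]>>CC[C@H:3]1[N:1](C)[O:2][C:8](CC(F)F)=[CH:4]1`, forms C3-C4 and O2-C8 and leads to `CC[C@@H:3]1[CH:4]=[C:8](CC(F)F)[O:2][N:1]1C`. Each product holds a ring of five atoms: O2, N1, C3 and the two alkyne carbons. On both paths C3-N1 drops to a single bond, and C4-C8 drops from a triple to a double bond.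

From the structures alone, the forecaster reasoned that C3 would be the less accessible end of the dipole, with the ethyl group on it and the methyl group beside it, while O2 would be open. It expected that bringing C8 up to C3 would put the difluoroethyl and ethyl groups into one region of the forming ring. The bare terminus C4 should meet C3 more comfortably. The forecaster also argued that the filled orbital of the nitrone would be largest on O2. The empty orbital of the alkyne should have its larger lobe on C4, which the forecaster mistakenly took to send C4 toward C3 and C8 toward O2; matching the larger lobes would instead pair C4 with O2. The forecaster expected that the substituted carbon at oxygen path would have the lower barrier. The forecaster judged that the gap would be moderate, since the alkyne should not be strongly polarised and the substituents should be only alkyl-sized.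

Energies are given in electronic energy at ωB97M-V/def2-TZVP//B3LYP-D3(BJ)/def2-SVP in the gas phase and a barrier is counted from the separated molecules, unless something else is named. As to the order of the two barriers, the blind forecast that the substituted carbon at oxygen path would have the lower barrier holds: the barrier in electronic energy above the separated molecules at ωB97M-V/def2-TZVP//B3LYP-D3(BJ)/def2-SVP in the gas phase on the substituted carbon at oxygen path, 11.2 kcal/mol, is lower than that on the substituted carbon at carbon path, 13.9 kcal/mol. The blind forecast of 2.5 kcal/mol for the gap by which the substituted carbon at oxygen path would lie below the other, both barriers taken in electronic energy above the separated molecules at ωB97M-V/def2-TZVP//B3LYP-D3(BJ)/def2-SVP in the gas phase, came out 0.2 kcal/mol too small, which counts as a hit.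

The next place to look is the saddle point of each path, where the reacting atoms form a ring of five atoms. By bond order is meant the Wiberg bond order in the IAO basis, at B3LYP-D3(BJ)/def2-SVP. The optimised structure of the first fork has lengths of 2.20 Å for C3-C8 and 2.10 Å for O2-C4 at the transition state of the substituted carbon at carbon path, with a synchronicity of 0.95 at the transition state of the substituted carbon at carbon path. C3-C8 and O2-C4 are about equally far along at the transition state of the substituted carbon at carbon path, and on average the two forming bonds stand at 32% of their change in bond order at the transition state of the substituted carbon at carbon path. Turning to the second fork, the calculation places lengths of 2.15 Å for C3-C4 and 2.20 Å for O2-C8 at the transition state of the substituted carbon at oxygen path, along with a synchronicity of 0.85 at the transition state of the substituted carbon at oxygen path. On average the two forming bonds stand at 31% of their change in bond order at the transition state of the substituted carbon at oxygen path.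

The substituted carbon at oxygen path is favoured over the substituted carbon at carbon path, of the paths computed, and the barrier in electronic energy above the separated molecules at ωB97M-V/def2-TZVP//B3LYP-D3(BJ)/def2-SVP in the gas phase of the substituted carbon at oxygen path lies 2.7 kcal/mol below that of the substituted carbon at carbon path.

What, then, sets the two saddle points apart? On their position along the path, the transition state is early in both paths. Set side by side, the mean share of their change in bond order that the two forming bonds have made at the transition state of the substituted carbon at carbon path, 32%, and that at the transition state of the substituted carbon at oxygen path, 31%, are about the same. For the balance between the two forming bonds, the synchronicity at the transition state of the substituted carbon at oxygen path, 0.85, is smaller than that at the transition state of the substituted carbon at carbon path, 0.95. On the product side, the reaction energy in electronic energy between the separate, relaxed molecules of the two sides at ωB97M-V/def2-TZVP//B3LYP-D3(BJ)/def2-SVP in the gas phase on the substituted carbon at oxygen path, -52.0 kcal/mol, is lower than that on the substituted carbon at carbon path, -49.8 kcal/mol. As a final comparison, the barrier in electronic energy above the separated molecules at B3LYP-D3(BJ)/def2-SVP in the gas phase on the substituted carbon at oxygen path, 5.8 kcal/mol, is lower than that on the substituted carbon at carbon path, 8.3 kcal/mol.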